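Question: for the thermal elimination `CS[C:4](=[S:7])[O:5][CH2:1][CH2:8]CCl>>CS[C:4]([SH:7])=[O:5].ClC[CH:8]=[CH2:1]`, how high is the barrier, how long are the breaking bonds at the saddle point, and where on the path does that saddle point stand?

The forecaster could see the drawn structures, the list of bonds that change, the method and the medium. It could see no energy, no length and no bond order. What the drawing shows is this. The reactant `CS[C:4](=[S:7])[O:5][CH2:1][CH2:8]CCl` carries a thiocarbonyl sulfur, S7, on C4. The same C4 bears O5, and O5 is bound to the methylene carbon C1. Next to C1 stands C8, which holds H8 and a chloromethyl group. The products are `CS[C:4](=[O:5])[SH:7]` and `[CH2:1]=[CH:8]CCl`. To get there, H8-S7 forms, H8-C8 breaks and C1-O5 breaks, while C8-C1 and C4-O5 rise to double bonds and C4-S7 drops to a single bond. The reacting atoms S7, C4, O5, C1, C8 and H8 make up a ring of six at the transition state.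

From these structures the forecaster reasoned that S7 would act as an internal base toward H8 while the bond from C1 to oxygen gave way. It expected no intermediate and no help from any outside reagent. The forecaster argued that the barrier should be the plain cost of a hydrogen transfer coupled to the cleavage of an alkyl-oxygen bond. It thought the step would be demanding, since C1 is primary in the drawing and was expected to get scant support for any positive charge developing there. The forecaster judged that the chloromethyl group on C8 would ease the removal of H8 as a proton, but that it would also make positive character at C1 less welcome. It assumed that these two effects would roughly cancel. The forecaster pictured S7 as a soft and fairly good acceptor for the proton, which should keep the barrier from being extreme. On geometry, the forecaster expected the bond from C1 to O5 to be the leading event and to be strongly stretched. It expected the hydrogen transfer to trail somewhat, with H8 still closer to carbon than to sulfur. With both coordinates partly advanced, the forecaster guessed a central transition state.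

Now the calculation, geometry first. In the reactant minimum the optimised structure has C1-O5 at 1.44 Å at the reactant end of the path and H8-C8 at 1.10 Å. At the saddle point the oxygen has moved away from its carbon, with C1-O5 at 2.05 Å at the transition state. On this distance, the forecast of 2.05 Å for C1-O5 is exactly the calculated value and counts as a hit. The hydrogen in flight is found with H8-C8 at 1.27 Å and H8-S7 at 1.76 Å. The forecast of 1.38 Å for H8-C8 is 0.11 Å longer than the calculated value and counts as a hit.

The next question is how far each bond has changed. A convention is needed here: by bond order is meant the Wiberg bond order in the IAO basis, by charge the IAO charge, at B3LYP-D3(BJ)/def2-SVP. The two breaking bonds show a bond order of 0.33 for C1-O5 at the transition state and a bond order of 0.53 for H8-C8, and the forming bond shows a bond order of 0.36 for H8-S7. Expressed as progress, C1-O5 stands at 64% of its change in bond order, and H8-C8 stands at 43% of its change in bond order. For the bond to sulfur, H8-S7 stands at 38% of its change in bond order. Over the whole set, the three forming and breaking bonds have made 48% of their change in bond order on average. As to the place of the saddle point on the path, the blind forecast that the transition state would be central holds: this is a central transition state.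

The energy remains. For what follows, energies are given in electronic energy at ωB97M-V/def2-TZVP//B3LYP-D3(BJ)/def2-SVP in the gas phase, unless something else is named, and a barrier is counted from the minimum at the reactant end of the path. The climb from `CSC(=S)OCCCCl` to the six-membered saddle point comes out as a barrier in electronic energy above the minimum at the reactant end of the path at ωB97M-V/def2-TZVP//B3LYP-D3(BJ)/def2-SVP in the gas phase that comes to 45.5 kcal/mol. Regarding this height, the blind forecast of 38.0 kcal/mol for the barrier in electronic energy above the minimum at the reactant end of the path at ωB97M-V/def2-TZVP//B3LYP-D3(BJ)/def2-SVP in the gas phase lies 7.5 kcal/mol under the calculated value.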